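The reaction as drawn is `C(N)(=O)Oc1n(C)c2c[c:1]([Cl:2])c(Oc3c4ccccc4ccc3)cc2n1.C[S-:5]>>c12ccccc2cccc1Oc1[c:1](cc2n(c(nc2c1)OC(=O)N)C)[S:5]C.[Cl-:2]`. In the substrate, ring carbon C1 bears chlorine Cl2. One ring neighbour of C1 bears an oxygen linked to a naphthyl group, and the other bears hydrogen. This benzene ring is fused to a five-membered ring with two nitrogens. One nitrogen carries a methyl group, and the carbon between the nitrogens carries a carbamate oxygen. The methanethiolate carries its negative charge on S5.

The change drawn is an attack by an anion at a halogen-bearing aromatic carbon.

Which bonds change? C1-S5 forms and C1-Cl2 breaks.

What should the structures allow? The forecaster reasoned that the ring had no nitro or cyano group placed to hold negative charge. The forecaster concluded that a stable anionic addition intermediate was unlikely. Sulfur should be a soft and weakly basic nucleophile for an aromatic carbon. The forecaster assumed some binding between the partners, and it thought that moving to C1 would give part of it up. That lost binding should raise the barrier. The forecaster expected a poorly stabilised ring to need substantial bonding on both sides. The carbon-chlorine bond should be clearly stretched at the saddle point, and the forming bond to sulfur should remain longer than a finished one.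

What does the saddle point look like? Bond orders (Wiberg) and charges are those of GFN2-xTB. In the reactant the calculation gives C1-Cl2 at 1.74 Å at the reactant end of the path. The computed saddle point has lengths of 2.32 Å for C1-S5 and 1.80 Å for C1-Cl2 in the transition state. Taking the sulfur side, the guess of 2.20 Å for C1-S5 ended up 0.12 Å too short. The guess of 2.12 Å for C1-Cl2 was 0.32 Å too long. The bonding there comes out as a bond order of 0.41 for C1-S5 beside a bond order of 0.90 for C1-Cl2. In the product the computation gives C1-S5 of length 1.78 Å at the path's product end.

Which partner gives electrons? The methanethiolate has given up charge at the saddle point.

How large is the barrier? The zero is the partners' complex, with gas-phase free energy (298 K, 1 atm, low modes treated after Grimme), unless noted. Both geometries and energies were produced by a neural network potential, OrbMol v2. The step has a 24.0 kcal/mol barrier. The blind forecast of 27.0 kcal/mol for the barrier came out 3.0 kcal/mol too high. The path was traced from one starting conformer.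

Where does the step finish? On the product side stands a reaction energy of -17.0 kcal/mol, between the path's two minima, the products staying together as one complex. The potential imitates ωB97M-V in def2-TZVPD. The energy of the saddle point was lowered by three tenths of a kcal/mol, a shift fitted to DFT on similar steps.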